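Start with what sits on the reacting atoms in `COC(=O)[CH:8]=[N+:9]=[N-:2].CC[C:4]#[CH:1]>>CC[C:4]1=[CH:1][N:2]=[N:9][C@H:8]1C(=O)OC`. C8 carries the methyl ester group and one hydrogen and is bonded to N9, and N2 stands at the end of the diazo unit. In the other partner, C1 is the alkyne end with its hydrogen, and C4 carries the ethyl group. The step drawn here, read from left to right, is a 1,3-dipolar cycloaddition of a diazo compound to an alkyne. C8-C4 and N2-C1 are the two new bonds, and the product holds a ring of five atoms with the ester group on C8, now a saturated carbon.

The forecaster judged the alkyne unactivated, with the ethyl group a weak donor. It reasoned that the barrier should stand clearly above that of an alkyne bearing an ester. It thought that the ester group in the s-trans arrangement would be slightly less able to help the forming bonds. On the energy released, the forecaster reasoned that trading two pi bonds for two new single bonds should make the step run strongly downhill. It argued that an alkyne should give more than an alkene would. It reasoned that the kind of ring formed here should temper that gain.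

How high is the step, then? Here the level is ωB97M-V/def2-TZVP//B3LYP-D3(BJ)/def2-SVP in the gas phase, energies are told in electronic energy and a barrier is measured from the separated molecules, save where something else is named. For the ring closure the calculation gives a barrier of 20.3 kcal/mol in electronic energy above the separated molecules at ωB97M-V/def2-TZVP//B3LYP-D3(BJ)/def2-SVP in the gas phase. On that height, the blind forecast of 24.0 kcal/mol for the barrier in electronic energy above the separated molecules at ωB97M-V/def2-TZVP//B3LYP-D3(BJ)/def2-SVP in the gas phase turned out 3.7 kcal/mol too high.

The other starting point is the complex that the two partners form. There the climb comes out as a barrier of 25.4 kcal/mol in electronic energy above the complex of the two partners at ωB97M-V/def2-TZVP//B3LYP-D3(BJ)/def2-SVP in the gas phase. The gap between the two zeros can be read at the level used for the geometries. Counted from the complex of the two partners the barrier in electronic energy at B3LYP-D3(BJ)/def2-SVP in the gas phase is 7.0 kcal/mol higher than counted from the separated molecules. Keep basis-set superposition in mind: with a double-zeta basis, partners that sit close use each other's basis functions, so the complex and the saddle point both come out a few kcal/mol too low relative to the separated molecules.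

Now keep the geometries and change the way the energy is worked out. In the calculation, on the geometries optimised at B3LYP-D3(BJ)/def2-SVP, the saddle point's and those of the minima on both sides, the barrier in electronic energy above the separated molecules in the gas phase comes to 15.9 kcal/mol at B3LYP-D3(BJ)/def2-SVP, 19.0 kcal/mol at B3LYP-D3(BJ)/def2-TZVP, 20.8 kcal/mol at ωB97X-D/6-311+G(d,p) and 20.3 kcal/mol at ωB97M-V/def2-TZVP. Read as a shift, with B3LYP-D3(BJ)/def2-SVP as the reference, B3LYP-D3(BJ)/def2-TZVP//B3LYP-D3(BJ)/def2-SVP gives a barrier, counted from the separated molecules, that is 3.1 kcal/mol higher, in electronic energy in the gas phase. On the same footing, with B3LYP-D3(BJ)/def2-SVP as the reference, ωB97X-D/6-311+G(d,p)//B3LYP-D3(BJ)/def2-SVP gives a barrier, counted from the separated molecules, that is 4.9 kcal/mol higher, in electronic energy in the gas phase.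

That leaves where the step leads. The step ends with a reaction energy of -48.1 kcal/mol in electronic energy between the separate, relaxed molecules of the two sides at ωB97M-V/def2-TZVP//B3LYP-D3(BJ)/def2-SVP in the gas phase. The blind forecast of -42.0 kcal/mol for the reaction energy in electronic energy between the separate, relaxed molecules of the two sides at ωB97M-V/def2-TZVP//B3LYP-D3(BJ)/def2-SVP in the gas phase turned out 6.1 kcal/mol too high. The path itself shows a reaction energy of -42.5 kcal/mol in electronic energy between the minima at the two ends of the path at ωB97M-V/def2-TZVP//B3LYP-D3(BJ)/def2-SVP in the gas phase. The same path also yields a reaction energy of -38.3 kcal/mol in electronic energy between the minima at the two ends of the path at B3LYP-D3(BJ)/def2-SVP in the gas phase.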